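The bonds to make and break can be read from the drawing `O=[S@@:7](c1ccccc1Cl)[O:6][CH2:5][C:9]#[CH:2]>>O=[S@:7](c1ccccc1Cl)([CH:2]=[C:9]=[CH2:5])=[O:6]`: C2-S7 forms and C5-O6 breaks. As drawn, from left to right, this step is a [2,3] rearrangement of a propargyl sulfinate to an allenyl sulfone.

C2 is the alkyne end that carries a hydrogen, C5 is a methylene carbon bound to O6, and S7 carries the chlorinated benzene ring and a second oxygen. Between the two ends of the drawing, C9-C5 rises to a double bond, O6-S7 rises to a double bond, and the triple bond C2-C9 becomes a double bond. At the transition state the reacting atoms S7, O6, C5, C9 and C2 form a ring of five atoms.

How far has each bond come at that point, and where does the step end? For what comes next, the charges are IAO charges and the bond orders are of Wiberg's kind, in the IAO basis, at B3LYP-D3(BJ)/def2-SVP. The saddle point has C2-S7 at 1.90 Å and C5-O6 at 1.59 Å at the transition state. For comparison, the optimised structures have C2-S7 measuring 1.80 Å at the product end of the path and C5-O6 measuring 1.43 Å at the reactant end of the path.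

Which of the two bonds is further on? C2-S7 is further along than C5-O6 at the transition state. In the calculation, C2-S7 stands at 87% of its change in bond order at the transition state. Over on the breaking side, C5-O6 stands at 25% of its change in bond order. Where does that put the saddle point between reactant and product? The transition state is central, with a synchronicity of 0.44 at the transition state.

Sulfur takes on a new carbon here, and its charge is worth a look: the path starts with S7 with a charge of 1.25 e at the reactant end of the path and reaches S7 with a charge of 1.69 e at the transition state.

Now the energy. For this part, read every energy as electronic energy at ωB97M-V/def2-TZVP on geometries from B3LYP-D3(BJ)/def2-SVP in the gas phase unless the sentence names something else, and every barrier as measured from the minimum at the reactant end of the path. How high is the climb? Level after level on the same structures (the saddle point and the minima on both sides, from B3LYP-D3(BJ)/def2-SVP), the barrier in electronic energy above the minimum at the reactant end of the path in the gas phase reads 33.4 kcal/mol at B3LYP-D3(BJ)/def2-SVP, 33.6 kcal/mol at B3LYP/6-31G(d), 36.9 kcal/mol at M06-2X/6-311+G(d,p), 28.9 kcal/mol at PBE0-D3(BJ)/def2-SVP and 28.3 kcal/mol at ωB97M-V/def2-TZVP. What does a solvent model do to it? The barrier, counted from the reactant at its lowest located minimum, falls by 2.5 kcal/mol on the way from the gas phase into the SMD (solvation model based on density) continuum model of acetonitrile, at B3LYP-D3(BJ)/def2-SVP, in electronic energy.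

Where does the step end? The computed profile closes with a reaction energy of -12.2 kcal/mol between the minima at the two ends of the path, in electronic energy at ωB97M-V/def2-TZVP//B3LYP-D3(BJ)/def2-SVP in the gas phase.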